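Question: how high is the barrier when `N[c:7]1[cH:3][c:2](O)o[n:8]1` closes across its own ring to `NC1=C[C@]2(O)ON12`, and what does the transition state look like?

The forecaster thought at once of a five-membered ring being tied shut across itself. The drawn structures show the bookkeeping. C2 carries a hydroxyl group and is joined to the ring oxygen, and that same oxygen is joined to N8. The new bond C2-N8 forms, and nothing is cut. The product therefore holds a three-membered ring of C2, the oxygen and N8, sharing an edge with a four-membered ring of C7, C3, C2 and N8. The labelled reaction is `N[c:7]1[n:8]o[c:2](O)[cH:3]1>>N[C:7]1=[CH:3][C@:2]2(O)O[N:8]12`.

The forecaster reasoned that two small rings would be costly to build and that the delocalised system of the starting ring would be given up. It reasoned that the amino group on C7 could help the remaining double bond only somewhat, and that the hydroxyl group on C2 would help not at all. The forecaster mistakenly held that the lone pair on N8 would be partly engaged in the ring system (it lies in the plane of the starting ring, outside the π system), and also held that the angle at the ring oxygen would have to be pinched. From this the forecaster expected a product lying high above the reactant and a barrier beyond the ordinary run of ring closures. The forecaster argued that a transition state leading to such a product should look like it, so the new bond should be largely made and the distance should lie toward the product value.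

Now the calculation, geometry to begin with. The calculation gives a C2-N8 distance of 1.81 Å at the transition state, and the closed bicycle has a C2-N8 distance of 1.46 Å at the product end of the path. The motion across the saddle point carries a single imaginary frequency of 608i cm-1, and the path has a single stage. For the electronic side, bond orders are Wiberg bond orders in the IAO basis and charges are IAO charges, at B3LYP-D3(BJ)/def2-SVP. The calculation gives a C2-N8 bond order of 0.44 at the transition state, and C2-N8 has made 43% of its change in bond order. Around the four-membered ring it finds a C2-C3 bond order of 1.01, a C7-C3 bond order of 1.51 and a C7-N8 bond order of 1.07. The charges on the two bonding atoms start as C2 with a charge of 0.41 e at the reactant end of the path and N8 with a charge of -0.23 e. At the saddle point the calculation gives C2 with a charge of 0.56 e at the transition state and N8 with a charge of -0.34 e.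

The energies need their convention: unless something else is named, an energy here is an electronic energy at ωB97M-V/def2-TZVP on geometries from B3LYP-D3(BJ)/def2-SVP in the gas phase, and a barrier is counted from the minimum at the reactant end of the path. For the closure the calculation gives a reaction energy of 62.5 kcal/mol in electronic energy between the minima at the two ends of the path at ωB97M-V/def2-TZVP//B3LYP-D3(BJ)/def2-SVP in the gas phase. The climb to the saddle point comes out as a barrier of 73.9 kcal/mol in electronic energy above the minimum at the reactant end of the path at ωB97M-V/def2-TZVP//B3LYP-D3(BJ)/def2-SVP in the gas phase.

The verdicts follow, item by item. On the height: the blind forecast of 60.0 kcal/mol for the barrier in electronic energy above the minimum at the reactant end of the path at ωB97M-V/def2-TZVP//B3LYP-D3(BJ)/def2-SVP in the gas phase came out 13.9 kcal/mol too low. On the place of the saddle point along the path: the blind forecast that the transition state would be late does not hold: the transition state is central. On the length of the new bond: the blind forecast of 1.75 Å for C2-N8 at the transition state came out 0.06 Å too short, which counts as a hit.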